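`C/[C:1](C1CCCC1)=[S+:3]\[O-:9].FC(F)(F)[C:6]#[CH:5]>>C[C@:1]1(C2CCCC2)[S:3][O:9][C:6](C(F)(F)F)=[CH:5]1`

`C/[C:1](c1ccc([N+](=O)[O-])cc1)=[S+:3]\[O-:9].FC(F)(F)[C:6]#[CH:5]>>C[C@@:1]1(c2ccc([N+](=O)[O-])cc2)[S:3][O:9][C:6](C(F)(F)F)=[CH:5]1`

As drawn, from left to right, either reaction is a 1,3-dipolar cycloaddition of a sulfine (a thiocarbonyl oxide) to an alkyne.

One group separates the two structures: on C1 the cyclopentyl member carries a cyclopentyl ring, and the 4-nitrophenyl member carries a 4-nitrophenyl ring. The rest of each drawing is shared. In either sulfine, C1 also bears a methyl group and is double-bonded to S3, which carries a formal positive charge and is joined to O9, which carries a formal negative charge. The partner in both members is the same terminal alkyne, with a hydrogen on C5 and a trifluoromethyl group on C6. As drawn, C1 and O9 are the two ends of the dipole, and C5 and C6 are the two carbons that receive them. Two bonds form: C1-C5 and O9-C6. No bond breaks outright in the drawing. C1-S3 drops to a single bond, and C5-C6, a triple bond in the alkyne, is a double bond in the product. The varied group sits directly on C1, an atom that gains a bond; in the 4-nitrophenyl member the nitro group stands further off, on the ring carbon opposite the one bound to C1. Each product is a five-membered ring running through C1, S3, O9, C6 and C5 and back to C1. It has sulfur and oxygen adjacent, no formal charge on S3 or O9, and C1 as a stereocentre bearing the methyl group and the varied group.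

No structure is optimised anew for either level: the geometries are those of B3LYP-D3(BJ)/def2-SVP; at 1.0 kcal/mol or less a gap counts as too close to call; all barriers here are electronic energies in the gas phase; either member's barrier starts from the separated molecules.

The barriers at B3LYP-D3(BJ)/def2-SVP are 11.6 kcal/mol for the cyclopentyl member and 11.3 kcal/mol for the 4-nitrophenyl member: the two lie 0.3 kcal/mol apart, too close to call.

For the cyclopentyl member the barrier at ωB97M-V/def2-TZVP is 21.2 kcal/mol, for the 4-nitrophenyl member it is 20.0 kcal/mol: the two lie 1.2 kcal/mol apart, and the 4-nitrophenyl member has the lower barrier.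

Between B3LYP-D3(BJ)/def2-SVP and ωB97M-V/def2-TZVP the two barriers move by +9.6 kcal/mol (the cyclopentyl member) and +8.7 kcal/mol (the 4-nitrophenyl member); with its sign, as the 4-nitrophenyl member's barrier less the cyclopentyl member's, the gap reads -0.3 kcal/mol and then -1.2 kcal/mol: a move of 0.9 kcal/mol.

Among 562 counted pairs that 457 reactions of the class form, a single barrier moves by a median of 10.3 kcal/mol, the gap of a pair by a median of 0.5 kcal/mol, signs left aside; eight of ten gaps keep within 1.1 kcal/mol; where the gap is called at B3LYP-D3(BJ)/def2-SVP, in 276 pairs, the order holds at ωB97M-V/def2-TZVP in 214, turns in none and is too close to call in 62; the count holds this pair too.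

As for a further pair of this class, carry the gap over from B3LYP-D3(BJ)/def2-SVP to ωB97M-V/def2-TZVP unchanged and allow 1.1 kcal/mol, which covers eight cases of ten; against a gap's 0.5 kcal/mol, a barrier's own median move is 10.3 kcal/mol: twice as much or more; the 1.1 kcal/mol comes from the spread of the gaps' moves and holds nothing of the error of either level.

With 0.9 kcal/mol, the move of this pair's gap lies within the 1.1 kcal/mol that eight of ten keep; and an order that cannot be called at B3LYP-D3(BJ)/def2-SVP is called at ωB97M-V/def2-TZVP: the lower barrier is the 4-nitrophenyl member's.

How often such an estimate holds was counted on some computed cases of the class; for further cases it may hold less often.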